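`N#C[C:2]1=[CH:3][CH:8]=[CH:1]CC1.O=[N+]([O-])[C:5]#[C:6]C(F)(F)F`

You have two bonds to make here, C2-C6 and C1-C5, and this is the reaction that asks for them: `N#C[C:2]1=[CH:3][CH:8]=[CH:1]CC1.O=[N+]([O-])[C:5]#[C:6]C(F)(F)F>>N#C[C@@:2]12CC[C@@H:1]([CH:8]=[CH:3]1)[C:5]([N+](=O)[O-])=[C:6]2C(F)(F)F`. The step drawn here, read from left to right, is a Diels-Alder reaction with an alkyne as the dienophile.

What are the two molecules? The one on the left is a ring of six carbons with two double bonds, C2-C3 and C8-C1, joined through the single bond C3-C8. Two methylene carbons close the ring between C1 and C2. C2 carries the cyano group, and C1 carries a hydrogen. The other molecule is the alkyne, with C5-C6 as its triple bond. C5 carries the nitro group, and C6 carries the trifluoromethyl group.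

Which end meets which? C2, the diene end with the cyano group, takes C6, the alkyne carbon with the trifluoromethyl group. C1 takes C5, the alkyne carbon with the nitro group. What happens to the bonds in between? C2-C3 drops to a single bond, C8-C1 drops to a single bond, C3-C8 rises to a double bond, and C5-C6 drops to a double bond. At the saddle point the reacting atoms form a ring of six atoms.

And the product? The old ring now has a two-carbon bridge, C5 and C6, spanning C1 and C2, and you are looking at a bicyclic skeleton. C2 is a quaternary carbon with its cyano group, C1 is a bridgehead with its hydrogen, and C5 and C6 are alkene carbons holding the nitro and trifluoromethyl groups.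

Geometries from B3LYP-D3(BJ)/def2-SVP; on them electronic energies in the gas phase, barriers from the separated molecules. 5.7 kcal/mol at B3LYP-D3(BJ)/def2-SVP, 12.1 kcal/mol at ωB97M-V/def2-TZVP: this step's barrier moves by +6.4 kcal/mol between the two. The class's own record, 377 steps computed alike: a median move of +6.2 kcal/mol, eight of ten from +4.8 kcal/mol to +8.3 kcal/mol: this step lies inside that span. Take the barrier at B3LYP-D3(BJ)/def2-SVP of a next step computed alike and add the median of its class; the barrier at ωB97M-V/def2-TZVP should lie within 2.1 kcal/mol of that: eight of ten or more of the steps counted came within the allowance. The bare distance between this step's two barriers is 6.4 kcal/mol; once the median is added the distance is 0.2 kcal/mol (the sum: 11.9 kcal/mol): within the allowance. This step is one of the 377 steps counted.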